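In `CCC(=O)[CH2:6][c:2]1[n:3][o:8][c:1](=O)[o:4]1`, the methylene carbon C6 stands between a ketone carbonyl, which carries an ethyl group, and the ring carbon C2. The molecule holds a five-membered ring. Its atoms run C2, N3, O8, C1, O4 and back to C2, and C1 also bears a carbonyl oxygen outside the ring.

What becomes of this ring? The step is drawn as `CCC(=O)[CH2:6][c:2]1[n:3][o:8][c:1](=O)[o:4]1>>CCC(=O)[CH2:6][N:3]=[C:2]=[O:4].O=[C:1]=[O:8]`. As drawn, from left to right, this step is a loss of carbon dioxide from a dioxazolone to an isocyanate (the Lossen type).

Which bonds have to change? C6-N3 forms, while C6-C2, N3-O8 and C1-O4 break. C2-O4 rises to a double bond, and so does O8-C1. The side chain keeps its ketone and its ethyl group, and C6 now sits on N3. The atoms N3, C2 and O4 make up the isocyanate, and C1 leaves with O8 and its carbonyl oxygen as carbon dioxide.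

All of this passes through one saddle point. How high does it stand, and does that height stay a single number when the method of calculation or the surroundings change?

The height needs a convention. Unless something else is named, an energy here is an electronic energy at ωB97M-V/def2-TZVP on geometries from B3LYP-D3(BJ)/def2-SVP in the gas phase, and a barrier is counted from the reactant at its lowest located minimum. For this saddle point the calculation finds a 42.1 kcal/mol barrier in electronic energy above the reactant at its lowest located minimum at ωB97M-V/def2-TZVP//B3LYP-D3(BJ)/def2-SVP in the gas phase.

What happens if the structures stay exactly as they are and only the energy method changes? On the geometries optimised at B3LYP-D3(BJ)/def2-SVP, the saddle point's and those of the minima on both sides, the barrier in electronic energy above the reactant at its lowest located minimum in the gas phase comes to 37.8 kcal/mol at B3LYP-D3(BJ)/def2-SVP, 34.3 kcal/mol at B3LYP-D3(BJ)/def2-TZVP, 43.7 kcal/mol at PBE0-D3(BJ)/def2-TZVP, 45.5 kcal/mol at ωB97X-D/def2-SVP and 42.1 kcal/mol at ωB97M-V/def2-TZVP.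

How far does each method stand from the one that made the geometries? With the functional kept, going from B3LYP-D3(BJ)/def2-SVP to B3LYP-D3(BJ)/def2-TZVP//B3LYP-D3(BJ)/def2-SVP, in electronic energy in the gas phase, lowers the barrier, counted from the reactant at its lowest located minimum, by 3.5 kcal/mol. With a new functional and a new basis set, going from B3LYP-D3(BJ)/def2-SVP to PBE0-D3(BJ)/def2-TZVP//B3LYP-D3(BJ)/def2-SVP, in electronic energy in the gas phase, raises the barrier, counted from the reactant at its lowest located minimum, by 5.9 kcal/mol. With a new functional on the same basis set, going from B3LYP-D3(BJ)/def2-SVP to ωB97X-D/def2-SVP//B3LYP-D3(BJ)/def2-SVP, in electronic energy in the gas phase, raises the barrier, counted from the reactant at its lowest located minimum, by 7.7 kcal/mol.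

Which way does a surrounding continuum move the barrier, and by how much? Going from the gas phase to a conductor-like polarizable continuum model of acetonitrile at B3LYP-D3(BJ)/def2-SVP, in electronic energy, raises the barrier, counted from the reactant at its lowest located minimum, by 2.6 kcal/mol, and going from the gas phase to the SMD (solvation model based on density) continuum model of acetonitrile at B3LYP-D3(BJ)/def2-SVP, in electronic energy, raises the barrier, counted from the reactant at its lowest located minimum, by 2.7 kcal/mol. The second solvent comes next: going from the gas phase to a conductor-like polarizable continuum model of toluene at B3LYP-D3(BJ)/def2-SVP, in electronic energy, raises the barrier, counted from the reactant at its lowest located minimum, by 1.3 kcal/mol, and going from the gas phase to the SMD (solvation model based on density) continuum model of toluene at B3LYP-D3(BJ)/def2-SVP, in electronic energy, raises the barrier, counted from the reactant at its lowest located minimum, by 1.3 kcal/mol.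

Where does the step lead, once the ring has gone?

The step shows a reaction energy in electronic energy between the minima at the two ends of the path at B3LYP-D3(BJ)/def2-SVP in the gas phase that comes to -43.8 kcal/mol.

The path has a reaction energy in electronic energy between the minima at the two ends of the path at ωB97M-V/def2-TZVP//B3LYP-D3(BJ)/def2-SVP in the gas phase that comes to -38.7 kcal/mol.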